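Which groups sit on the reacting atoms? The step as drawn is `COC(OC)[C:9]1=[C:7](OC)[CH2:2][N:8]=[N:6][CH2:5]1>>COC(OC)[C:9]([C:7](OC)=[CH2:2])=[CH2:5].[N:6]#[N:8]`. C7 carries a methoxy group and C9 a dimethyl acetal group, and these two carbons share the ring's carbon-carbon double bond. C2 is a methylene carbon between C7 and N8. C5 is a methylene carbon between C9 and N6. N6 and N8 are joined by a double bond. The ring has six members.

What has to change? C5-N6 and C2-N8 break. C5-C9 and C7-C2 rise to double bonds, C9-C7 drops to a single bond, and N8-N6 rises to a triple bond. As drawn, from left to right, this step is a retro-Diels-Alder loss of dinitrogen from a 3,6-dihydropyridazine to a diene.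

What could be foreseen from that alone? The forecaster reasoned that the triple bond of dinitrogen would outweigh the two carbon-nitrogen single bonds and the azo double bond it replaces. It reasoned that the carbon fragment would also gain a conjugated diene. The forecaster expected these gains to carry the step downhill. And what has to be paid on the way? The forecaster reasoned that both carbon-nitrogen bonds would have to stretch in synchrony. The forecaster thought the methoxy group on C7 would donate into the developing diene. The acetal on C9 was expected to withdraw mildly. That pairing was expected to smooth the path slightly.

None of this can be tested until the energy scale is fixed. What follows is electronic energy at ωB97M-V/def2-TZVP on geometries from B3LYP-D3(BJ)/def2-SVP in the gas phase wherever nothing else is named, with each barrier counted from the reactant at its lowest located minimum.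

How high is the saddle point, then? The calculation gives a barrier in electronic energy above the reactant at its lowest located minimum at ωB97M-V/def2-TZVP//B3LYP-D3(BJ)/def2-SVP in the gas phase that comes to 13.6 kcal/mol. The blind forecast of 28.0 kcal/mol for the barrier in electronic energy above the reactant at its lowest located minimum at ωB97M-V/def2-TZVP//B3LYP-D3(BJ)/def2-SVP in the gas phase came out 14.4 kcal/mol too high.

A sceptic next asks how much of that figure belongs to the chosen level. Keeping the structures of the saddle point and of the minima on both sides as B3LYP-D3(BJ)/def2-SVP gave them, the barrier in electronic energy above the reactant at its lowest located minimum in the gas phase is 9.9 kcal/mol at B3LYP-D3(BJ)/def2-SVP, 10.6 kcal/mol at B3LYP/6-31G(d), 12.1 kcal/mol at M06-2X/6-311+G(d,p), 15.5 kcal/mol at ωB97X-D/def2-SVP and 13.6 kcal/mol at ωB97M-V/def2-TZVP. Each of these can also be set against the level that supplied the geometries. Going from B3LYP-D3(BJ)/def2-SVP to B3LYP/6-31G(d)//B3LYP-D3(BJ)/def2-SVP, in electronic energy in the gas phase, moves the barrier, counted from the reactant at its lowest located minimum, by 0.7 kcal/mol, which counts as about the same. Next, going from B3LYP-D3(BJ)/def2-SVP to M06-2X/6-311+G(d,p)//B3LYP-D3(BJ)/def2-SVP, in electronic energy in the gas phase, raises the barrier, counted from the reactant at its lowest located minimum, by 2.3 kcal/mol. Finally, going from B3LYP-D3(BJ)/def2-SVP to ωB97X-D/def2-SVP//B3LYP-D3(BJ)/def2-SVP, in electronic energy in the gas phase, raises the barrier, counted from the reactant at its lowest located minimum, by 5.6 kcal/mol.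

Where does the step lead, and what does it pay back? The path has a reaction energy of -36.0 kcal/mol in electronic energy between the minima at the two ends of the path at B3LYP-D3(BJ)/def2-SVP in the gas phase. The step has a reaction energy of -41.2 kcal/mol in electronic energy between the minima at the two ends of the path at ωB97M-V/def2-TZVP//B3LYP-D3(BJ)/def2-SVP in the gas phase. The products have a reaction energy of -39.0 kcal/mol in electronic energy between the separate, relaxed molecules of the two sides at ωB97M-V/def2-TZVP//B3LYP-D3(BJ)/def2-SVP in the gas phase. The blind forecast of -42.0 kcal/mol for the reaction energy in electronic energy between the separate, relaxed molecules of the two sides at ωB97M-V/def2-TZVP//B3LYP-D3(BJ)/def2-SVP in the gas phase came out 3.0 kcal/mol too low.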